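`C/[N:2]=[CH:7]/[CH:1]=[CH:8]\[CH3:6]`

The reactant carries a methyl group at each end of its chain. One sits on the nitrogen N2, which is joined by a double bond to the imine carbon C7. C7 is linked by a single bond to C1, C1 by a double bond to C8, and C8 bears the second methyl group, whose carbon is C6 and one of whose hydrogens is H6. From N2 to C6 the chain counts five heavy atoms. The step as drawn is `C/[N:2]=[CH:7]/[CH:1]=[CH:8]\[CH3:6]>>C[NH:2]/[CH:7]=[CH:1]\[CH:8]=[CH2:6]`.

The step drawn here, read from left to right, is a [1,5] sigmatropic shift of hydrogen from a methyl group, cis to the imine carbon and facing the lone pair of nitrogen, to the nitrogen of a 1-azadiene, giving a dienamine.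

Reading across the arrow, H6 moves from one end of the chain to the other: the H6-C6 bond breaks and the H6-N2 bond forms. The drawn bonds of the chain change with it. C7-N2 drops to a single bond, C1-C7 rises to a double bond, C8-C1 drops to a single bond, and C6-C8 rises to a double bond, leaving a methylene end at C6. The nitrogen of the product bears its methyl group, H6 and C7.

The saddle point and the minima on both sides were optimised at B3LYP-D3(BJ)/def2-SVP. The levels M06-2X/def2-TZVP and ωB97X-D/def2-TZVP enter as single points on those structures. How high is the barrier at the level of the optimisation, and what does each single-point level do to that number? How far apart in energy do the two ends of the step lie?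

Unless something else is named, an energy here is an electronic energy at B3LYP-D3(BJ)/def2-SVP in the gas phase and a barrier is counted from the reactant at its lowest located minimum. In the calculation, going from B3LYP-D3(BJ)/def2-SVP to M06-2X/def2-TZVP//B3LYP-D3(BJ)/def2-SVP, in electronic energy in the gas phase, raises the barrier, counted from the reactant at its lowest located minimum, by 2.6 kcal/mol. For the other single-point level, going from B3LYP-D3(BJ)/def2-SVP to ωB97X-D/def2-TZVP//B3LYP-D3(BJ)/def2-SVP, in electronic energy in the gas phase, raises the barrier, counted from the reactant at its lowest located minimum, by 2.9 kcal/mol. The barriers themselves come next. Keeping the structures of the saddle point and of the minima on both sides as B3LYP-D3(BJ)/def2-SVP gave them, the barrier in electronic energy above the reactant at its lowest located minimum in the gas phase is 26.0 kcal/mol at B3LYP-D3(BJ)/def2-SVP, 28.6 kcal/mol at M06-2X/def2-TZVP and 28.9 kcal/mol at ωB97X-D/def2-TZVP.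

Now the two ends of the step, the reactant and the product. The calculation has a 1.7 kcal/mol reaction energy between the reactant and the product, each at its lowest located minimum, in electronic energy at B3LYP-D3(BJ)/def2-SVP in the gas phase. The two single-point levels give a 0.9 kcal/mol reaction energy between the reactant and the product, each at its lowest located minimum, in electronic energy at M06-2X/def2-TZVP//B3LYP-D3(BJ)/def2-SVP in the gas phase and a 1.6 kcal/mol reaction energy between the reactant and the product, each at its lowest located minimum, in electronic energy at ωB97X-D/def2-TZVP//B3LYP-D3(BJ)/def2-SVP in the gas phase.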